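`C[S:2]Cc1c(F)c(F)c(F)c(F)c1F.CO[CH2:6][Br:7]`

The forecaster thought at once of the oxygen on C6. The step as drawn is `C[S:2]Cc1c(F)c(F)c(F)c(F)c1F.CO[CH2:6][Br:7]>>CO[CH2:6][S@+:2](C)Cc1c(F)c(F)c(F)c(F)c1F.[Br-:7]`. As drawn, from left to right, this step is a bimolecular alkylation of a sulfide by an alkyl halide to a sulfonium salt. Partner A is `C[S:2]Cc1c(F)c(F)c(F)c(F)c1F`, which bears S2, and partner B is `CO[CH2:6][Br:7]`, which bears C6 and Br7.

What do the drawn structures hold? In partner A, S2 carries a methyl group and a methylene group that leads to a ring with five fluorine atoms. In partner B, C6 stands between the ether oxygen and Br7. Two bonds change: S2-C6 forms and C6-Br7 breaks. S2 ends with a formal positive charge, and the bromine leaves as bromide.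

What should happen at the carbon that bears the bromine? The forecaster reasoned that lone-pair donation from the oxygen would assist the loss of bromide. It reasoned that C6 would take on strong cationic character as C6-Br7 stretched. The forecaster expected C6-Br7 to be long at the transition state. S2-C6 was expected to be long there as well, with the new bond only partly formed.

How good a nucleophile should the sulfur be? The forecaster argued that the fluorinated ring would pull electron density from S2 through the methylene group. That should make S2 a poorer donor than the sulfur of a simple dialkyl sulfide and should raise the barrier somewhat. The forecaster judged that the soft, polarizable sulfur would still suit the soft carbon. The forecaster inferred its figure for the barrier above the encounter complex from these two effects.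

Where should the transition state sit? Bromide departure was expected to be well on its way while bond formation trailed. The forecaster concluded that the incomplete new bond would keep the two in balance and the transition state central.

How long is the breaking bond in the calculation? The path opens with C6-Br7 measuring 2.07 Å at the reactant end of the path. The optimised transition state has C6-Br7 measuring 2.89 Å at the transition state. The forecast of 2.50 Å for C6-Br7 is 0.39 Å shorter than the calculated value.

And the bond that forms? The path closes with S2-C6 measuring 1.91 Å at the product end of the path. The computed transition state has S2-C6 measuring 2.58 Å at the transition state. For this distance, the forecast of 2.40 Å for S2-C6 is 0.18 Å shorter than the calculated value.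

The bond orders are of Wiberg's kind, in the IAO basis and the charges are IAO charges, at B3LYP-D3(BJ)/ma-def2-SVP (with p functions on hydrogen). The calculation finds an S2-C6 bond order of 0.32 at the transition state and a C6-Br7 bond order of 0.19. S2-C6 has made 36% of its change in bond order, and C6-Br7 has made 79% of its change in bond order. The two forming and breaking bonds have made 58% of their change in bond order on average. On the position of the transition state, the blind forecast that the transition state would be central holds: the transition state is central. Along the path the bonds change in one stage.

Where does the charge travel along the way? Sulfur shows 0.07 e on S2 at the reactant end of the path and then 0.24 e on S2 at the transition state. The central carbon shows -0.03 e on C6 at the reactant end of the path and then 0.08 e on C6 at the transition state. The bromine shows -0.23 e on Br7 at the reactant end of the path and then -0.84 e on Br7 at the transition state. Partner A has given up 0.26 e of charge at the transition state, and partner B has taken up 0.26 e of charge at the transition state.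

Which pair of frontier orbitals lies closer? The gap from the HOMO of partner A to the LUMO of partner B at B3LYP-D3(BJ)/ma-def2-SVP (with p functions on hydrogen), 5.7 eV, is smaller than the gap from the HOMO of partner B to the LUMO of partner A at B3LYP-D3(BJ)/ma-def2-SVP (with p functions on hydrogen), 6.4 eV.

What does it cost each partner to reach the transition state? Energies enter here, and their convention comes with them: barriers are counted from the complex of the two partners; unless something else is named they are given in electronic energy, in a conductor-like polarizable continuum model of acetonitrile, at ωB97M-V/def2-TZVP//B3LYP-D3(BJ)/ma-def2-SVP (with p functions on hydrogen); the geometries were optimised in that medium too. The electronic distortion energy of partner B at B3LYP-D3(BJ)/ma-def2-SVP (with p functions on hydrogen) in a conductor-like polarizable continuum model of acetonitrile, 15.0 kcal/mol, is larger than that of partner A, 0.8 kcal/mol. Set against that cost stands an electronic interaction energy of -13.4 kcal/mol between the two distorted partners at the transition state at B3LYP-D3(BJ)/ma-def2-SVP (with p functions on hydrogen) in a conductor-like polarizable continuum model of acetonitrile.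

What does the whole step come to, from one end to the other? The calculation arrives at a -0.8 kcal/mol reaction energy in electronic energy between the minima at the two ends of the path at ωB97M-V/def2-TZVP//B3LYP-D3(BJ)/ma-def2-SVP (with p functions on hydrogen) in a conductor-like polarizable continuum model of acetonitrile.

What part does the medium play in the climb? Going from the gas phase to a conductor-like polarizable continuum model of acetonitrile at B3LYP-D3(BJ)/ma-def2-SVP (with p functions on hydrogen), both on the geometries optimised in a conductor-like polarizable continuum model of acetonitrile, in electronic energy, lowers the barrier, counted from the separated molecules, by 15.6 kcal/mol.

How high, then, is the barrier? The barrier in electronic energy above the complex of the two partners in a conductor-like polarizable continuum model of acetonitrile, always with the saddle point and the minima on both sides as optimised at B3LYP-D3(BJ)/ma-def2-SVP (with p functions on hydrogen), comes to 8.8 kcal/mol at B3LYP-D3(BJ)/ma-def2-SVP (with p functions on hydrogen), 8.6 kcal/mol at B3LYP-D3(BJ)/def2-TZVP, 11.6 kcal/mol at PBE0-D3(BJ)/def2-TZVP, 12.4 kcal/mol at ωB97X-D/def2-TZVP and 12.2 kcal/mol at ωB97M-V/def2-TZVP. The blind forecast of 12.0 kcal/mol for the barrier in electronic energy above the complex of the two partners at ωB97M-V/def2-TZVP//B3LYP-D3(BJ)/ma-def2-SVP (with p functions on hydrogen) in a conductor-like polarizable continuum model of acetonitrile lies 0.2 kcal/mol under the calculated value and counts as a hit.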